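Notes on this one. The forecaster had the drawn structures, the bonds that change, the level and the medium. It had no number from the calculation: no energy, no length, no bond order. The step it looked at is `Brc1ccc([NH2+:3][BH3-:5])cc1.O=[C:1]=[O:7]>>Brc1ccc([NH:3][BH2:5])cc1.O=[CH:1][OH:7]`. As drawn, from left to right, this step is a transfer of two hydrogens from an amine borane to carbon dioxide. Partner A is `[BH3-:5][NH2+:3]c1ccc(Br)cc1`, which bears N3, H3, B5 and H5, and partner B is `O=[C:1]=[O:7]`, which bears C1 and O7.

Reading the drawing: N3 carries the aryl ring, with bromine para to it, along with H3 and one further hydrogen. B5 carries H5 and two further hydrogens. C1 sits between O7 and a second oxygen. H3-O7 and H5-C1 form, while H3-N3 and B5-H5 break.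

The forecaster reasoned that moving H5 to C1 would be the electronically demanding part. It thought that carbon dioxide would be a poor acceptor for H5 until O7 was being protonated. The forecaster argued that the aryl ring and its bromine would drain density from B5-N3, and that the hydrogens on boron would be somewhat less hydridic. It reasoned that bringing two molecules together would add an entropic cost. The forecaster inferred a value for the free energy of activation from these arguments.

For the geometry, the forecaster reasoned that B5-H5 would be noticeably stretched at the transition state, since that bond should be weak and long. It expected H5-C1 to be still fairly long there. The forecaster thought that bond breaking and bond making would both be partly advanced. The step should be only mildly exergonic, and the forecaster concluded that the transition state would be central.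

Now the structures from the calculation. The path runs in one stage, and its saddle point has a single imaginary frequency of 1061i cm-1. Looking at that mode, of the stretching of the four forming and breaking bonds in the imaginary mode, H3-O7 makes up 44%, and of the stretching of the four forming and breaking bonds in the imaginary mode, H3-N3 makes up 42%. Of the stretching of the four forming and breaking bonds in the imaginary mode, H5-C1 makes up 8%, and of the stretching of the four forming and breaking bonds in the imaginary mode, B5-H5 makes up 6%.

At the boron end the path opens with B5-H5 at 1.22 Å at the reactant end of the path, and the saddle point has B5-H5 at 1.46 Å at the transition state. The forecast of 1.38 Å for B5-H5 is 0.08 Å shorter than the calculated value and counts as a hit. On the carbon side the destination is H5-C1 at 1.12 Å at the product end of the path, and the saddle point has H5-C1 at 1.27 Å at the transition state. The forecast of 1.50 Å for H5-C1 is 0.23 Å longer than the calculated value. H3 sits on N3 in partner A, with H3-N3 at 1.02 Å at the reactant end of the path. The optimised saddle point has H3-N3 at 1.23 Å at the transition state beside H3-O7 at 1.26 Å. The formic acid end has H3-O7 at 0.97 Å at the product end of the path.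

Next, the energies. Energies are given in free energy (harmonic, 1 M) at ωB97M-V/def2-TZVP//B3LYP-D3(BJ)/def2-SVP in the gas phase, unless something else is named, and a barrier is counted from the separated molecules. For the frontier orbitals, partner A has the HOMO of partner A at -7.0 eV at B3LYP-D3(BJ)/def2-SVP, and partner B has the LUMO of partner B at 0.8 eV at B3LYP-D3(BJ)/def2-SVP. The gap from the HOMO of partner B to the LUMO of partner A at B3LYP-D3(BJ)/def2-SVP, 9.0 eV, is larger than the gap from the HOMO of partner A to the LUMO of partner B at B3LYP-D3(BJ)/def2-SVP, 7.8 eV. Split by partner, the 36.6 kcal/mol of electronic energy to distort partner A, the 36.6 kcal/mol of electronic energy to distort partner B and the electronic interaction energy of -59.3 kcal/mol between them add up to the barrier of 13.9 kcal/mol in electronic energy above the separated molecules at B3LYP-D3(BJ)/def2-SVP in the gas phase. The computed height of the saddle point is a barrier of 28.4 kcal/mol in free energy (harmonic, 1 M) above the separated molecules at ωB97M-V/def2-TZVP//B3LYP-D3(BJ)/def2-SVP in the gas phase. The blind forecast of 29.0 kcal/mol for the barrier in free energy (harmonic, 1 M) above the separated molecules at ωB97M-V/def2-TZVP//B3LYP-D3(BJ)/def2-SVP in the gas phase lies 0.6 kcal/mol over the calculated value and counts as a hit. Across the whole step, the calculation has a reaction energy of -5.3 kcal/mol in free energy (harmonic, 1 M) between the separate, relaxed molecules of the two sides at ωB97M-V/def2-TZVP//B3LYP-D3(BJ)/def2-SVP in the gas phase.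

Last, the electrons and the bonds at the saddle point. By bond order is meant the Wiberg bond order in the IAO basis, by charge the IAO charge, at B3LYP-D3(BJ)/def2-SVP. Charge moves between the partners: partner A has given up 0.33 e of charge at the transition state, and partner B has taken up 0.33 e of charge at the transition state. On the breaking side, the bond order of B5-H5 at the transition state, 0.39, is smaller than that of H3-N3, 0.48. On the forming side, the bond order of H3-O7 at the transition state, 0.38, is smaller than that of H5-C1, 0.54. The heavy-atom framework has a bond order of 1.41 for C1-O7 at the transition state and a bond order of 0.92 for B5-N3.

How far has each bond come? Around H5, B5-H5 has made 60% of its change in bond order, and H5-C1 has made 60% of its change in bond order. Around H3, H3-N3 has made 45% of its change in bond order, and H3-O7 has made 45% of its change in bond order. Comparing the two breaking bonds, B5-H5 is further along than H3-N3 at the transition state. On average the four forming and breaking bonds stand at 53% of their change in bond order at the transition state, and the saddle point has a synchronicity of 0.90 at the transition state. The blind forecast that the transition state would be central holds: the saddle point is central.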